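`CO[B:5](OC)[CH2:7]/[CH:4]=[CH:6]/Cl.[CH2:9]=[O:8]`

Start with what hangs on the reacting atoms. B5 carries two methoxy groups and the methylene carbon C7; C7 is joined to C4, and C4 is double-bonded to C6, which bears a chlorine and a hydrogen. Across that double bond, the chlorine and C7 are drawn trans. The partner's carbon C9 carries two hydrogens and is double-bonded to O8. As drawn: `CO[B:5](OC)[CH2:7]/[CH:4]=[CH:6]/Cl.[CH2:9]=[O:8]>>CO[B:5](OC)[O:8][CH2:9][C@H:6](Cl)[CH:4]=[CH2:7]`. The step drawn here, read from left to right, is an allylboration of an aldehyde.

The left side is two molecules: a boronic ester with a chloroallyl chain, and formaldehyde. The right side is one molecule, a borate ester whose third oxygen is O8. Two bonds are new: C6-C9 forms, joining the two carbon chains, and B5-O8 forms, tying boron to the former carbonyl oxygen. One bond is gone: C7-B5 breaks. O8-C9 drops to a single bond, and C6-C4 drops to a single bond. C4-C7 rises to a double bond, with C7 as its methylene end. C9 is a methylene between C6 and O8. C6 bears chlorine, hydrogen, C4 and C9, four different groups, and the product is drawn as one enantiomer with a set configuration at C6.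

One set of geometries, optimised at B3LYP-D3(BJ)/def2-SVP, serves both levels; all energies are electronic energies in the gas phase; by reaction energy is meant the difference between the separate, relaxed molecules of the two sides. This step's reaction energy reads -47.2 kcal/mol at B3LYP/def2-SVP and -51.5 kcal/mol at B3LYP-D3(BJ)/def2-SVP; that is a shift of -4.3 kcal/mol. For this class (98 counted steps), the median shift is -5.9 kcal/mol and eight of ten fall between -7.0 kcal/mol and -4.7 kcal/mol; among those counted, this step lies over that span. Given a further step of the class, the class's rule gives its reaction energy at B3LYP-D3(BJ)/def2-SVP as the one at B3LYP/def2-SVP less 5.9 kcal/mol; the margin is 1.2 kcal/mol (how far the span above reaches from its median); the margin is on the shift between the two levels alone, not on how accurate either level is. Applied to this step, the rule turns -47.2 kcal/mol into -53.1 kcal/mol (less 5.9 kcal/mol), against -51.5 kcal/mol at B3LYP-D3(BJ)/def2-SVP; 1.6 kcal/mol apart, outside the margin.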